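The bonds to be made and broken are read from the reaction as drawn: `Cl[C:2]1=[CH:1]C[CH:7]=[CH:9]1.N#C[C:8]#[C:3]C#N>>N#C[C:8]1=[C:3](C#N)[C@H:7]2C[C@@H:1]1[C:2](Cl)=[CH:9]2`. The step drawn here, read from left to right, is a Diels-Alder reaction with an alkyne as the dienophile. Two bonds form, C1-C8 and C7-C3, and none of the drawn bonds breaks outright. The diene `Cl[C:2]1=[CH:1]C[CH:7]=[CH:9]1` is a chlorocyclopentadiene, a five-membered carbon ring with one double bond between C1 and C2 and another between C7 and C9. An unlabelled methylene carbon joins C1 and C7 and completes the ring. Chlorine sits on C2 and hydrogen on C9, while C1 and C7 each carry one hydrogen. The alkyne `N#C[C:8]#[C:3]C#N` is dicyanoacetylene, with a triple bond between C8 and C3 and a cyano group on each of these two carbons. The product `N#C[C:8]1=[C:3](C#N)[C@@H:7]2[CH:9]=[C:2](Cl)[C@H:1]1C2` is a norbornadiene: a six-membered ring of C1, C8, C3, C7, C9 and C2, bridged across C1 and C7 by the methylene carbon. In this ring, C1-C2 drops to a single bond, C9-C7 drops to a single bond, and C2-C9 rises to a double bond. C8-C3, triple in the alkyne, is a double bond in the product. C1 and C7 are the bridgeheads; C1 is bonded to the chlorine-bearing C2, and C7 to C9, which carries hydrogen. By reaction energy is meant the difference between the separate, relaxed molecules of the two sides; one set of geometries, optimised at B3LYP-D3(BJ)/def2-SVP, serves both levels; the energies are electronic, in the gas phase. The reaction energy of this step is -39.5 kcal/mol at B3LYP-D3(BJ)/def2-SVP, -34.2 kcal/mol at B3LYP-D3(BJ)/def2-TZVP, a shift of +5.3 kcal/mol. In this class, with 121 steps counted, the median shift is +5.7 kcal/mol, with eight of ten between +4.9 kcal/mol and +8.3 kcal/mol; this step, one of those counted, lies inside that span. On a further step of the class, the reaction energy at B3LYP-D3(BJ)/def2-TZVP is estimated as the one at B3LYP-D3(BJ)/def2-SVP plus 5.7 kcal/mol, give or take 2.6 kcal/mol, that span's farthest reach from its median; the margin tells how well the one level can stand in for the other in this class, not how accurate either is. On this step: -39.5 kcal/mol plus 5.7 kcal/mol gives -33.8 kcal/mol; at B3LYP-D3(BJ)/def2-TZVP the calculation gives -34.2 kcal/mol, a gap of 0.4 kcal/mol, inside the margin.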